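`C[C@H:4]1[CH:2]=[C:7](c2ccco2)[CH2:3][C:5](=O)[O:1]1`

A methyl group and a hydrogen sit on C4 of `C[C@H:4]1[CH:2]=[C:7](c2ccco2)[CH2:3][C:5](=O)[O:1]1`, and this carbon is the one stereogenic centre of the molecule as drawn. C4 is bonded to the ring oxygen O1 and to the alkene carbon C2. C2 carries a hydrogen and is doubly bonded to C7, which bears a furan ring, attached through the furan carbon next to the furan oxygen. On its other side C7 is bonded to C3, a methylene carbon with two hydrogens. C3 is bonded to C5, the carbonyl carbon, and C5 is bonded to O1, which completes the ring. The ring has six members: five carbons and one oxygen. The carbonyl oxygen stands outside it, on C5.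

The reaction as drawn is `C[C@H:4]1[CH:2]=[C:7](c2ccco2)[CH2:3][C:5](=O)[O:1]1>>C/[CH:4]=[CH:2]\[C:7](c1ccco1)=[CH2:3].O=[C:5]=[O:1]`. Two bonds of the ring break in this step: C3-C5 breaks, and C4-O1 breaks. The ring thereby comes apart into two molecules. One is carbon dioxide, `O=[C:5]=[O:1]`, made up of C5, O1 and the carbonyl oxygen; in it O1-C5 rises to a double bond. The other holds the four carbons C3, C7, C2 and C4 as a chain. In that chain C3-C7 rises to a double bond, C2-C4 rises to a double bond, and C7-C2 drops to a single bond.

The product `[CH2:3]=[C:7](/[CH:2]=[CH:4]\C)c1ccco1` is a diene. C3 is its methylene end and keeps both hydrogens. The furan ring stays on C7, an inner carbon of the diene, and C2, the other inner carbon, keeps its hydrogen. The methyl group stays on C4, at the far end of the chain from C3. C4 is no longer a stereogenic centre; as drawn, the methyl group and C7 stand on the same side of the double bond between C2 and C4, which is the (Z) form. No hydrogen moves from one carbon to another.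

A card of this reaction's class is counted over 55 reactions that we have computed ourselves, each with a path that joins its two ends; each is, as drawn, a retro-hetero-Diels-Alder loss of carbon dioxide from a 3,6-dihydro-2-pyranone to a diene; all of them are computed here along the path that forms the new stereogenic double bond in the (Z) form, and start from a 3,6-dihydro-2-pyranone with groups at position 6 and on the double bond. The level is ωB97M-V/def2-TZVP//B3LYP-D3(BJ)/def2-SVP in the gas phase, the energies are electronic, and a barrier counts from the minimum at the reactant end of the path. The card's median barrier is 46.4 kcal/mol, and eight of ten of its barriers lie between 42.1 kcal/mol and 50.2 kcal/mol. With each member left out in turn, the median of the others misses its barrier by 2.9 kcal/mol on the mean and comes within two kcal/mol for 31% of them. The card's estimate for this reaction, made without it, comes to 46.5 kcal/mol. Computed for this reaction itself, the barrier is 46.4 kcal/mol. This barrier lies inside the span in which eight of ten of the card's barriers lie. The estimate missed by 0.1 kcal/mol, too high; that is smaller than the card's mean error of 2.9 kcal/mol. At the saddle point, for C3-C5 the card's middle eight tenths run from 1.72 Å to 1.79 Å, the card's estimate is 1.76 Å, the calculated length 1.71 Å; for C4-O1 the card's middle eight tenths run from 2.19 Å to 2.29 Å, the card's estimate is 2.25 Å, the calculated length 2.28 Å. As judged by how far its bonds have changed, the saddle point is central.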